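Let us put the reactant on the board, `[H]/[N:6]=[C:1](/C)C[CH2:5][NH:3][OH:9]`, and read it as drawn. C1 is the imine carbon: it carries a methyl group, the doubly bonded N6 with its own hydrogen, and a methylene that links it to C5. C5 is a methylene too, and it is bonded to N3. N3 bears one hydrogen and the hydroxyl oxygen O9, and O9 holds H9. On the product side we have `C[C:1]1([NH2:6])C[CH2:5]1`, a three-membered carbon ring with a methyl and an amino group on C1, and next to it the small fragment `[O:9]=[NH:3]`.

So the list of bonds writes itself. C5-C1 forms, and that closes the three-membered ring. N6-H9 forms, which turns the imine nitrogen into an amino nitrogen. C5-N3 breaks, and the fragment leaves the chain. O9-H9 breaks, and the hydrogen leaves the oxygen. In the drawing, C1-N6 drops to a single bond and N3-O9 rises to a double bond. The reacting atoms form a ring of six atoms at the transition state.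

What do we want to know? Where does the hydrogen stand at a given point of the path, and where does C5 stand between its two partners? Where on the path does the transition state come? Does the hydrogen transfer to N6 change before the ring closure, or the other way round? And how high is the climb?

Two conventions for everything that we write down from here: bond orders are Wiberg bond orders in the IAO basis, and energies are given in electronic energy at B3LYP-D3(BJ)/def2-SVP in the gas phase, unless something else is named, and a barrier is counted from the minimum at the reactant end of the path.

We walk from the reactant end. Our eyes go to H9 between O9 and N6, and to C5 between N3 and C1. In the calculation, at 25% of the stretch of the path in which the bonds change the electronic energy at B3LYP-D3(BJ)/def2-SVP in the gas phase is 23.7 kcal/mol above the minimum at the reactant end of the path, with C5-C1 at 2.28 Å (bond order 0.04), N6-H9 at 1.64 Å (0.14), C5-N3 at 1.64 Å (0.95), O9-H9 at 0.99 Å (0.74).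

Next we ask for the top. The transition state comes at 60% of the stretch of the path in which the bonds change. For its position, judged by how far the bond changes have come, the transition state is late. The climb to it comes out as a barrier in electronic energy above the minimum at the reactant end of the path at B3LYP-D3(BJ)/def2-SVP in the gas phase that comes to 57.3 kcal/mol. On the same geometries we also have a barrier in electronic energy above the minimum at the reactant end of the path at ωB97M-V/def2-TZVP//B3LYP-D3(BJ)/def2-SVP in the gas phase that comes to 67.3 kcal/mol.

Now the question of sequence for the hydrogen and the ring closure. For these two, along the path N6-H9 changes before C5-C1. The computed path shows how this looks in its shape: the path runs in one stage.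

What remains is the product end. There we look at the same four contacts again: the length of the new ring bond, the distance from C5 to the departing nitrogen, and where H9 stands. On the computed path, at 99% of the stretch of the path in which the bonds change the electronic energy at B3LYP-D3(BJ)/def2-SVP in the gas phase is 42.0 kcal/mol above the minimum at the reactant end of the path, with C5-C1 at 1.59 Å (bond order 0.86), N6-H9 at 1.02 Å (0.87), C5-N3 at 2.40 Å (0.09), O9-H9 at 1.93 Å (0.04).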